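Start at the reactant end of the path, where no bond has started to change and all the atoms still belong to one molecule. The step as drawn is `C[n:9]1[n:2][n:5][c:3](-c2ccccc2-c2ccc(Br)cc2)[n:8]1>>C[N-:9][N+:8]#[C:3]c1ccccc1-c1ccc(Br)cc1.[N:2]#[N:5]`. The step drawn here, read from left to right, is a loss of dinitrogen from a 2,5-disubstituted tetrazole to a nitrile imine.

Take the reactant on its own: `C[n:9]1[n:2][n:5][c:3](-c2ccccc2-c2ccc(Br)cc2)[n:8]1`. Reading the labels around the ring gives five members, four nitrogens and one carbon, in the sequence N9, N2, N5, C3, N8 and back to N9. Two ring atoms carry a group. N9 bears the methyl group. C3 bears a phenyl ring, and that phenyl ring has, ortho to its bond to C3, a second phenyl ring, which in turn has a bromine para to the link between the two rings. The nitrogens N2, N5 and N8 carry no group at all. N2 and N5 are neighbours in the ring, and N8 sits between the two substituted atoms, bonded to C3 on one side and to N9 on the other.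

Now the bonds. Two bonds break, and they are the two ring bonds that tie the pair N2 and N5 to the rest of the molecule. C3-N5 breaks, on the side of the aryl-bearing carbon. N9-N2 breaks, on the side of the methyl-bearing nitrogen. Once both are gone, the ring is open and the pair is free as `[N:2]#[N:5]`, a neutral molecule of two nitrogens, with N2-N5 drawn as a triple bond. No new bond between separate atoms appears anywhere in the step.

The other product keeps the remaining three ring atoms as an open chain: `C[N-:9][N+:8]#[C:3]c1ccccc1-c1ccc(Br)cc1`. The chain runs from N9 through N8 to C3. N9 still bears the methyl group and now carries a formal negative charge. N8, in the middle, carries a formal positive charge and no group. C3-N8 is drawn as a triple bond, and C3 still bears the aryl group with its bromine-substituted phenyl ring at the ortho position. The formal charges cancel, so this product is neutral overall, as the reactant is.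

How far a bond has come means the share that it has made of its change in Wiberg bond order between the path's two ends; energies are electronic, at B3LYP-D3(BJ)/def2-SVP, in the gas phase, counted from the minimum at the reactant end of the path. The step has a barrier of 42.0 kcal/mol and a reaction energy of +21.3 kcal/mol. The saddle point has C3-N5 at 1.81 Å (bond order 0.52) and N9-N2 at 2.13 Å (bond order 0.34). On the mean the two breaking bonds have come 68% of their way at the saddle point; the 215 steps of its class computed alike show a median of 68%, eight of ten between 67% and 70%: this step lies at that median. Up to a reaction energy of +18.9 kcal/mol, their median, these steps make up the less uphill half, with saddle points at a median of 68%; the other half at 68%: within a point of each other: in this class the two halves do not part; this step is of the more uphill half. From class to class: of the 116 classes computed alike, the third whose median reaction energies are the most downhill (-107.7 kcal/mol to -31.9 kcal/mol) has its classes' saddle points at a median of 27%, the middle third 40%, the third at the uphill end (-6.0 kcal/mol to +37.8 kcal/mol) 51%; this step's class, at +18.9 kcal/mol, is of the last third; for related steps textbooks know this direction, the more downhill the earlier the saddle point, as the Hammond postulate. Within 2 points of the median of this step's class: there lie eight of ten or more of its steps, and so much a next step of the class has to allow for.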